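Two substituents sit on the ring of the reactant, `C[n:6]1[n:4][n:7][c:9](-c2ccccc2OC(F)(F)F)[n:1]1`: a methyl group on N6 and a benzene ring on C9. That benzene ring carries a trifluoromethoxy group at the position ortho to its bond to C9, which places the group's oxygen on a ring carbon directly adjacent to the carbon attached to C9. N1, N4 and N7 carry no substituent of their own. The whole step, with its labelled atoms, is drawn as `C[n:6]1[n:4][n:7][c:9](-c2ccccc2OC(F)(F)F)[n:1]1>>C[N-:6][N+:1]#[C:9]c1ccccc1OC(F)(F)F.[N:4]#[N:7]`. As drawn, from left to right, this step is a loss of dinitrogen from a 2,5-disubstituted tetrazole to a nitrile imine.

The tetrazole is a five-membered ring made of four nitrogens and one carbon. Walking round it from the methyl-bearing nitrogen, one meets N6, N4, N7, C9 and N1, and then N6 again. Thus N4 and N7 are the adjacent pair on one side of the ring, and N1 alone lies between C9 and N6 on the other.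

Two bonds break in this step, C9-N7 and N6-N4, and no new connection between atoms is drawn. One molecule therefore gives two. The pair N4 and N7 leaves as `[N:4]#[N:7]`, in which N4-N7 is drawn as a triple bond. The other three ring atoms stay connected as an open chain, C9 to N1 to N6, in `C[N-:6][N+:1]#[C:9]c1ccccc1OC(F)(F)F`. In that structure C9-N1 is drawn as a triple bond, N1 carries a formal positive charge and N6 a formal negative charge, while the reactant is drawn with no formal charges at all.

The methyl group, the benzene ring and the trifluoromethoxy group appear unchanged on the two sides of the reaction. Each substituent also stays on its atom, the methyl group on N6 and the benzene ring on C9, so these groups end up at opposite ends of the chain. Both breaking bonds therefore start at a substituted atom of the ring: C9-N7 joins the aryl-bearing carbon to N7, and N6-N4 joins the methyl-bearing nitrogen to N4.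

At B3LYP-D3(BJ)/def2-SVP in the gas phase: electronic energies, counted from the minimum at the reactant end of the path; a bond's progress is the share made of its change in Wiberg bond order between the path's two ends. 42.9 kcal/mol is the barrier, +22.2 kcal/mol the reaction energy. At the saddle point C9-N7 measures 1.82 Å (bond order 0.51) and N6-N4 measures 2.16 Å (bond order 0.33). On the mean the two breaking bonds have come 69% of their way at the saddle point; the 215 steps of its class computed alike show a median of 68%, eight of ten between 67% and 70%: this step lies at the upper edge of that span, within a point of its end. Of these steps the half with a reaction energy of +18.9 kcal/mol or under has its saddle points at a median of 68%, the other half at 68%: within a point of each other: in this class the two halves do not part; this step is of the more uphill half. Its class beside two others computed alike, in the order of their median reaction energies; each gives that median and the median of how far the bonds have come at the saddle points: 44 steps of the kind a ring closure of an N-acyl nitrile imine to a 1,3,4-oxadiazole: -31.9 kcal/mol, 16%; 371 steps of the kind a [2+2] cycloaddition of a ketene with a carbonyl compound to a beta-lactone: -30.4 kcal/mol, 34%; this step's own class, 215 steps: +18.9 kcal/mol, 68%. On a next step of this step's class allow for 2 points to either side of the class's median: eight of ten or more of its steps lie within that. At the more reliable ωB97M-V/def2-TZVP the median reaction energy for the ring closure of an N-acyl nitrile imine to a 1,3,4-oxadiazole would be about -41 kcal/mol in place of -31.9 kcal/mol.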